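Notes on this step, straight from the structures: `[CH3:1][OH:9].COc1ccc([C@@H](C)[CH:4]=[O:8])cc1>>[CH2:1]=[O:9].COc1ccc([C@@H](C)[CH2:4][OH:8])cc1`. On the left, C1 is the carbon of the one-carbon alcohol, bearing H1 and the hydroxyl oxygen O9, with H9 on O9. C4 is an aldehyde carbon doubly bonded to O8. Its neighbour carries a methyl group and a para-methoxyphenyl ring.

As drawn, from left to right, this step is an uncatalysed transfer of two hydrogens from an alcohol to a carbonyl group.

Reading across the arrow: H1-C4 and H9-O8 form, H1-C1 and O9-H9 break. C1-O9 rises to a double bond and C4-O8 drops to a single bond. So the one-carbon alcohol ends up as formaldehyde and the aldehyde as a primary alcohol.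

What can be guessed from that alone? The forecaster reasoned that the step swapped one carbonyl for another. It reasoned that formaldehyde lacked any alkyl group to stabilise its carbon-oxygen double bond. It thought the branched substituent stabilised the starting carbonyl somewhat, so the step should cost energy. The forecaster expected no help for the barrier from any metal or acid polarising the aldehyde. It reasoned that a hydride-like hydrogen would have to leave an unactivated carbon for a carbon made no more electrophilic by anything.

Convention for these notes: barriers are counted from the separated molecules; unless something else is named they are given in electronic energy, in the gas phase, at ωB97M-V/def2-TZVP//B3LYP-D3(BJ)/def2-SVP. The calculation finds a barrier in electronic energy above the separated molecules at ωB97M-V/def2-TZVP//B3LYP-D3(BJ)/def2-SVP in the gas phase that comes to 30.1 kcal/mol. The blind forecast of 42.0 kcal/mol for the barrier in electronic energy above the separated molecules at ωB97M-V/def2-TZVP//B3LYP-D3(BJ)/def2-SVP in the gas phase lies 11.9 kcal/mol over the calculated value.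

Same saddle point, second starting point: the count now shows a barrier in electronic energy above the complex of the two partners at ωB97M-V/def2-TZVP//B3LYP-D3(BJ)/def2-SVP in the gas phase that comes to 37.4 kcal/mol. At the geometry's own level, counted from the complex of the two partners the barrier in electronic energy at B3LYP-D3(BJ)/def2-SVP in the gas phase is 11.5 kcal/mol higher than counted from the separated molecules. Keep basis-set superposition in mind: with a double-zeta basis, partners that sit close use each other's basis functions, so the complex and the saddle point both come out a few kcal/mol too low relative to the separated molecules.

Next question: how far does the number move with the level?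

With the saddle point and the minima on both sides kept as optimised at B3LYP-D3(BJ)/def2-SVP, the barrier in electronic energy above the separated molecules in the gas phase comes to 22.0 kcal/mol at B3LYP-D3(BJ)/def2-SVP, 26.5 kcal/mol at B3LYP-D3(BJ)/def2-TZVP, 28.2 kcal/mol at M06-2X/6-31G(d) and 30.1 kcal/mol at ωB97M-V/def2-TZVP. Seen from the geometry's own level, in electronic energy in the gas phase, the change from B3LYP-D3(BJ)/def2-SVP to B3LYP-D3(BJ)/def2-TZVP//B3LYP-D3(BJ)/def2-SVP raises the barrier, counted from the separated molecules, by 4.5 kcal/mol. For the second comparison, in electronic energy in the gas phase, the change from B3LYP-D3(BJ)/def2-SVP to M06-2X/6-31G(d)//B3LYP-D3(BJ)/def2-SVP raises the barrier, counted from the separated molecules, by 6.3 kcal/mol.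

Last, where the step leads. The step ends with a 4.4 kcal/mol reaction energy in electronic energy between the separate, relaxed molecules of the two sides at ωB97M-V/def2-TZVP//B3LYP-D3(BJ)/def2-SVP in the gas phase. The blind forecast of 5.0 kcal/mol for the reaction energy in electronic energy between the separate, relaxed molecules of the two sides at ωB97M-V/def2-TZVP//B3LYP-D3(BJ)/def2-SVP in the gas phase lies 0.6 kcal/mol over the calculated value and counts as a hit. The path closes on a 7.7 kcal/mol reaction energy in electronic energy between the minima at the two ends of the path at ωB97M-V/def2-TZVP//B3LYP-D3(BJ)/def2-SVP in the gas phase. These notes also keep a 9.1 kcal/mol reaction energy in electronic energy between the minima at the two ends of the path at B3LYP-D3(BJ)/def2-SVP in the gas phase.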